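Let us put the step on the board: `O=[N+]([O-])/[CH:2]=[CH:6]/[CH:9]=[CH2:4].CN(C)C(=O)C[CH:3]=[O:7]>>CN(C)C(=O)C[C@H:3]1[CH2:4][CH:9]=[CH:6][C@H:2]([N+](=O)[O-])[O:7]1`. Two bonds have to be made, C4-C3 and C2-O7, and neither reactant loses an atom. Now we walk along the four-carbon chain. C2 carries the nitro group and C4 is the methylene end. C4-C9 drops to a single bond. C6-C2 drops to a single bond too, and C9-C6 rises to a double bond. In the partner, C3-O7 drops to a single bond, and C3 keeps the methylene that carries the dimethylamide group. Counting around the product, we pass O7, C2, C6, C9, C4 and C3, so a six-membered ring closes with one oxygen in it.

The step drawn here, read from left to right, is a hetero-Diels-Alder reaction of a diene with a heterodienophile.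

Between the two sides the calculation locates a saddle point, where the reacting atoms form a ring of six atoms, and this transition state is exo. That structure and the minima on both sides are optimised at B3LYP-D3(BJ)/def2-SVP. Every other level on our board is a single point on those same structures. Three questions stand open. How high is the barrier? How far does that number differ from level to level? And what does the reaction energy read at each level?

We begin by fixing the convention: the level is B3LYP-D3(BJ)/def2-SVP in the gas phase, the energies are given in electronic energy and a barrier is counted from the separated molecules, unless something else is named. For the climb, the calculation gives a 16.2 kcal/mol barrier at B3LYP-D3(BJ)/def2-SVP in the gas phase, in electronic energy, above the separated molecules. The step as a whole comes out with a -32.0 kcal/mol reaction energy at B3LYP-D3(BJ)/def2-SVP in the gas phase, in electronic energy, between the separate, relaxed molecules of the two sides.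

Now we keep the structures and change the name on the board to B3LYP/6-31G(d). This single point returns a 27.3 kcal/mol barrier at B3LYP/6-31G(d)//B3LYP-D3(BJ)/def2-SVP in the gas phase, in electronic energy, above the separated molecules. For the step as a whole we write down a -23.9 kcal/mol reaction energy at B3LYP/6-31G(d)//B3LYP-D3(BJ)/def2-SVP in the gas phase, in electronic energy, between the separate, relaxed molecules of the two sides. Set against B3LYP-D3(BJ)/def2-SVP, B3LYP/6-31G(d)//B3LYP-D3(BJ)/def2-SVP raises the barrier, counted from the separated molecules, by 11.1 kcal/mol; both barriers are in electronic energy in the gas phase.

Then we change functional and basis set in one move, to ωB97X-D/6-311+G(d,p). On the same structures we now read a 24.0 kcal/mol barrier at ωB97X-D/6-311+G(d,p)//B3LYP-D3(BJ)/def2-SVP in the gas phase, in electronic energy, above the separated molecules. The step as a whole carries a -32.0 kcal/mol reaction energy at ωB97X-D/6-311+G(d,p)//B3LYP-D3(BJ)/def2-SVP in the gas phase, in electronic energy, between the separate, relaxed molecules of the two sides. Set against B3LYP-D3(BJ)/def2-SVP, ωB97X-D/6-311+G(d,p)//B3LYP-D3(BJ)/def2-SVP raises the barrier, counted from the separated molecules, by 7.8 kcal/mol; both barriers are in electronic energy in the gas phase.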